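`s1c2ccccc2nc1-c1ccc(c(N(C[CH:8]=[CH2:7])C(c2cc(ccc2Cl)[N+]([O-])=O)=O)[c:4]1)Cl`

The bonds that matter here are C7-C4 and C7-C8, and the drawing shows both: `s1c2ccccc2nc1-c1ccc(c(N(C[CH:8]=[CH2:7])C(c2cc(ccc2Cl)[N+]([O-])=O)=O)[c:4]1)Cl>>C1N(C(=O)c2cc([N+](=O)[O-])ccc2Cl)c2c(ccc(-c3sc4ccccc4n3)[c:4]2[CH2:7][CH:8]1)Cl`. C7-C4 is the new bond. C7-C8 is a double bond on the left and becomes a single bond on the right. Nothing is drawn as breaking.

As drawn, the step is a six-membered ring closure by an aryl radical on an allyl group.

Now the neighbours. C4 is the ring carbon left open on the aryl group, with the nitrogen-bearing carbon on one side and the carbon carrying the benzothiazolyl group on the other. The nitrogen-bearing carbon has a chlorine on its other neighbour. C7 is the terminal methylene of the allyl group, and C8 is the inner carbon, attached to the methylene on nitrogen. That nitrogen also carries the carbonyl of the chloronitrobenzoyl group. On the right, C8 is the carbon drawn as the radical centre.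

Two questions come from this drawing. How far apart are C7 and C4 in the transition structure, and how much has C7-C8 stretched there? And how high is the barrier to closing the ring, and where does the energy of the product lie?

The optimised transition state has a C7-C4 separation of 2.32 Å in the transition state and a C7-C8 distance of 1.35 Å at the saddle point. The two drawn structures give the yardsticks: a C7-C8 distance of 1.32 Å in the path's first minimum, a C7-C8 distance of 1.49 Å at the product end and a C7-C4 distance of 1.51 Å at the product end of the path.

On to the energy: the zero is the path's first minimum, in gas-phase electronic energy. The source of structures and energies is OrbMol v2 (a neural network potential). Getting to the transition state calls for a barrier of 5.5 kcal/mol. For the whole step, the computation finds a -34.0 kcal/mol reaction energy from one end of the path to the other. The path was followed from a single initial conformer. The potential aims to copy ωB97M-V in def2-TZVPD.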